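A methyl group and an aldehyde group share one ring carbon, and a phenoxy group sits on the ring carbon next to it, in `C[C@:1]1([CH:2]=O)[CH:4]=[CH:6][CH:7]=[C:9]1Oc1ccccc1>>C[C:1]1=[C:9](Oc2ccccc2)[CH:7]=[CH:6][C@@H:4]1[CH:2]=O`. As drawn, from left to right, this step is a [1,5]-sigmatropic shift of an acyl group around a cyclopentadiene ring. The reactant has a five-membered ring of carbons, C1, C4, C6, C7 and C9, with one double bond between C4 and C6 and the other between C7 and C9. C1 is the ring carbon with four carbon neighbours: the methyl carbon, the aldehyde carbon C2, and the ring atoms C4 and C9. It carries no hydrogen, and its four different neighbours make it a stereocentre as drawn. C2 bears one hydrogen and a double bond to oxygen. On one side of C1 stands C9, which carries the phenoxy group through its oxygen and has no hydrogen. On the other side stands C4, which carries one hydrogen. C6 and C7 each carry one hydrogen as well. One bond breaks and one forms: C2-C1 breaks and C2-C4 forms. Around the ring, C4-C6 drops to a single bond and C7-C9 drops to a single bond, while C1-C9 rises to a double bond and C6-C7 rises to a double bond. The product is again a five-membered ring. Its new double bond between C1 and C9 has the methyl group at one end and the phenoxy group at the other. C4 now bears both a hydrogen and the aldehyde group, and it is the stereocentre of the product as drawn. Electronic energies in the gas phase, barriers from the reactant at its lowest located minimum; both levels on geometries from B3LYP-D3(BJ)/def2-SVP. The barrier of this step: 14.7 kcal/mol at B3LYP-D3(BJ)/def2-SVP; 16.3 kcal/mol at ωB97M-V/def2-TZVP; the move, +1.6 kcal/mol. Eight of ten of the 60 steps of its class computed alike show a move between 0.0 kcal/mol and +3.2 kcal/mol, with a median of +2.2 kcal/mol: this step lies inside that span. What to allow for on a next step of this class computed alike: 2.2 kcal/mol around the barrier at B3LYP-D3(BJ)/def2-SVP with the class's median added, as in eight of ten or more of these steps. On this step itself 14.7 kcal/mol with the median added gives 16.9 kcal/mol, 0.6 kcal/mol from the 16.3 kcal/mol at ωB97M-V/def2-TZVP: within that allowance.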